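Notes to self on the acyl shift in `C/[CH:3]=[C:9](/[OH:4])[C:1](=O)ON`. Start with what sits where. C9 is the enol carbon: it carries the hydroxyl oxygen O4, it is double-bonded to C3, and it holds the ester carbon C1. C3 is the other alkene carbon and bears a methyl group and one hydrogen. C1 is a carbonyl carbon whose second oxygen is tied to an amino group. In the product `[H]/[O+:4]=[C-:9]\[CH:3](C)[C:1](=O)ON`, C1 sits on C3 next to the methyl group, and C9 keeps only two neighbours, C3 and O4, drawn with a negative formal charge on C9 and a positive one on O4.

The bookkeeping is short. C1-C3 forms. C1-C9 breaks. C9-C3 drops to a single bond, and C9-O4 rises to a double bond. C1, C3 and C9 are the reacting atoms, and at the transition state they make a ring of three atoms.

What would one say from the structures alone? The forecaster pictured a bridged arrangement with C1 bonded partly to C3 and partly to C9. The forecaster reasoned that the migration is a single rearrangement through that one geometry, so it expected the two bonds to change together, with no intermediate and no second phase. The forecaster judged the product, a divalent carbon species, to be costly relative to the conjugated enol ester. The transition state should therefore look like the product, and the forecaster concluded that it would be late. The forecaster assumed that the barrier would only slightly exceed the energy cost of the step, and its estimate of the barrier was built that way.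

Now the path itself. Two conventions before any number: the level is B3LYP-D3(BJ)/def2-SVP in the gas phase and the energies are given in electronic energy, unless something else is named; a barrier is counted from the minimum at the reactant end of the path. Also, bond orders are Wiberg bond orders in the IAO basis.

The thing to watch is C1 and its two contacts inside the three-atom ring. Near the middle of the bond-changing stretch, 49% into the stretch of the path in which the bonds change, the electronic energy at B3LYP-D3(BJ)/def2-SVP in the gas phase stands at 65.9 kcal/mol above the minimum at the reactant end of the path; C1-C3 is 1.80 Å long (bond order 0.45), C1-C9 is 1.68 Å long (0.70).

Where is the top? On the path, the transition state lies at 60% of the stretch of the path in which the bonds change. The climb comes out as a 67.9 kcal/mol barrier in electronic energy above the minimum at the reactant end of the path at B3LYP-D3(BJ)/def2-SVP in the gas phase. A single-point check on the same geometries has a 66.2 kcal/mol barrier in electronic energy above the minimum at the reactant end of the path at ωB97M-V/def2-TZVP//B3LYP-D3(BJ)/def2-SVP in the gas phase. On the height, the blind forecast of 52.0 kcal/mol for the barrier in electronic energy above the minimum at the reactant end of the path at B3LYP-D3(BJ)/def2-SVP in the gas phase lies 15.9 kcal/mol under the calculated value. Regarding the position of the saddle point, the blind forecast that the transition state would be late does not hold: judged by how far the bond changes have come, the transition state is central.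

Next question: how do the two bonds at C1 share the stretch? In the calculation, C1-C3 reaches half of its change at 53% of the stretch of the path in which the bonds change, and C1-C9 reaches half of its change at 61% of that stretch. As to the sequence, the blind forecast that the two bonds would change together along the path has the numbers leaning against it: they put C1-C3 ahead of C1-C9, though not by enough on every measure for a firm call. The forecast that the path would run in one stage holds: along the path the bonds change in one stage.

Finally, look at the product end, to see where C1 stands relative to C3 and C9 once the shift is done and what the energy is there: 99% into the stretch of the path in which the bonds change, the electronic energy at B3LYP-D3(BJ)/def2-SVP in the gas phase stands at 53.2 kcal/mol above the minimum at the reactant end of the path; C1-C3 is 1.54 Å long (bond order 0.89), C1-C9 is 2.17 Å long (0.08). At this level, the barrier exceeds the energy at the product end by more than the slight margin that the forecaster assumed.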